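Look at the starting material as drawn, `C=[C:1](C[CH2:2]N)[NH2:4]`. C1 is a doubly bonded carbon: it carries a methylene end and the amino group with N4. A single carbon separates C1 from C2, and C2 carries the second amino group and the hydrogen H2. The reaction written out is `C=[C:1](C[CH2:2]N)[NH2:4]>>C=[C:1]1C[CH:2]1N.[NH3:4]`.

Comparing the two sides, four bonds change. C1-N4 breaks and C2-H2 breaks; C2-C1 forms and N4-H2 forms. N4 leaves with H2 as ammonia, `N`. What remains, `C=[C:1]1C[CH:2]1N`, has a three-membered ring made of C1, C2 and the carbon between them. The methylene end stays on C1, and the second amino group stays on C2.

At the saddle point, C1, C2, H2 and N4 form a ring of four atoms. The calculation located that saddle point and the minima on both sides at B3LYP-D3(BJ)/def2-SVP. The levels M06-2X/def2-TZVP and ωB97M-V/def2-TZVP are single points on those structures.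

A chemist reading this result has two open questions. How high is the barrier for this one step? And how far does that number differ from one level to the next?

Unless something else is named, an energy here is an electronic energy at B3LYP-D3(BJ)/def2-SVP in the gas phase, and a barrier is counted from the minimum at the reactant end of the path.

Start with the shifts, taking the two single-point levels in turn. Set against B3LYP-D3(BJ)/def2-SVP, M06-2X/def2-TZVP//B3LYP-D3(BJ)/def2-SVP moves the barrier, counted from the minimum at the reactant end of the path, by 0.1 kcal/mol, which counts as about the same, both in electronic energy in the gas phase. Now the second of the pair. Set against B3LYP-D3(BJ)/def2-SVP, ωB97M-V/def2-TZVP//B3LYP-D3(BJ)/def2-SVP moves the barrier, counted from the minimum at the reactant end of the path, by 0.9 kcal/mol, which counts as about the same, both in electronic energy in the gas phase.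

That leaves the barrier for this saddle point itself, taken level by level. How high does it stand? The barrier in electronic energy above the minimum at the reactant end of the path in the gas phase, always with the saddle point and the minima on both sides as optimised at B3LYP-D3(BJ)/def2-SVP, comes to 95.7 kcal/mol at B3LYP-D3(BJ)/def2-SVP, 95.6 kcal/mol at M06-2X/def2-TZVP and 96.6 kcal/mol at ωB97M-V/def2-TZVP.

One more question concerns the whole step: what separates the two ends of the path? The calculation arrives at a reaction energy of 39.6 kcal/mol in electronic energy between the minima at the two ends of the path at B3LYP-D3(BJ)/def2-SVP in the gas phase. Next comes a reaction energy of 35.5 kcal/mol in electronic energy between the minima at the two ends of the path at M06-2X/def2-TZVP//B3LYP-D3(BJ)/def2-SVP in the gas phase. The remaining figure is a reaction energy of 36.5 kcal/mol in electronic energy between the minima at the two ends of the path at ωB97M-V/def2-TZVP//B3LYP-D3(BJ)/def2-SVP in the gas phase.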